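Looking at `C(=O)(c1sc2ccccc2c1Cl)N(Cc1ccccc1)[C@@H](c1[cH:1][cH:6][c:2]2c(c1)OCO2)C#N.[CH3:3]>>[C@@H](C#N)(C1[CH:1][C@H:6]([C:2]2=C(C=1)OCO2)[CH3:3])N(C(=O)c1sc2c(c1Cl)cccc2)Cc1ccccc1`, the forecaster thought of the unpaired electron spreading over the ring, onto C1 and C2, once C6 turned from planar to tetrahedral. The drawing shows an addition of a small carbon radical to a carbon of a six-membered aromatic ring. In the drawn product C3 is a methyl group on C6, which also keeps its hydrogen.

The forecaster reasoned that the step should release energy overall. It expected the lost aromatic stabilisation of the ring to impose a real barrier all the same. The methyl radical was thought to be small and nearly neutral, with a slight nucleophilic leaning. The forecaster judged that an unsubstituted C6 would offer little hindrance. The ring oxygen on C2 should push electron density into the ring, and that should mildly disfavour such a radical. The forecaster reasoned that the same oxygen could also stabilise the spin at C2, and it expected the two effects to nearly cancel. The ring should then behave much like a slightly activated benzene. The forecaster assumed that the side chain with its cyano and amide groups would have little direct electronic effect, since it expected no spin on the carbon bearing that chain. It also expected some dispersion attraction from the large substrate to trim the electronic barrier slightly. The forecaster concluded that the barrier would lie a little under that of methyl adding to a simple arene. It pictured an early transition state with a long forming C6-C3 bond.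

Now the calculation. For the energies that come next, energies are gas-phase electronic energy, measured from the isolated molecules. The coordinates and energies rest on OrbMol v2 (a neural network potential).

The calculation yields an 8.4 kcal/mol barrier for this addition. The blind forecast of 6.5 kcal/mol for the barrier lies 1.9 kcal/mol under the calculated value. Over the whole step there is a -18.1 kcal/mol reaction energy between the separate, relaxed molecules of the two sides. The path started from a single initial conformer.

The geometry comes next, with the two ring bonds at C6 in front. The optimised structures have C1-C6 measuring 1.40 Å at the start of the path, beside a C6-C2 distance of 1.37 Å at the path's reactant end. Next stand C1-C6 measuring 1.42 Å at the saddle and C6-C2 measuring 1.39 Å in the transition structure. The same two ring bonds then show a C1-C6 distance of 1.51 Å at the end of the path and C6-C2 measuring 1.48 Å at the product end of the path.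

The new bond remains. The calculation shows C6-C3 of length 1.54 Å at the product end. The structure at the top of the barrier has a C6-C3 distance of 2.19 Å at the saddle point. The guess of 2.30 Å for C6-C3 is 0.11 Å longer than the calculated value. The potential aims to copy ωB97M-V in def2-TZVPD. The energy of the separated reactants was raised by four tenths of a kcal/mol, a shift fitted to DFT on steps of this kind.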